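`C/[N+:2]([CH2-:8])=[CH:5]\[C:4](C)=O.CC(C)[C:6]#[CH:10]>>CC(C)[C:6]1=[CH:10][C@@H:5]([C:4](C)=O)[N:2](C)[CH2:8]1`

`C/[N+:2]([CH2-:8])=[CH:5]\[C:4](C)=[O:7].FC(F)(F)[C:6]#[CH:10]>>C[N:2]1[CH2:8][C:6](C(F)(F)F)=[CH:10][C@@H:5]1[C:4](C)=[O:7]`

Taken from left to right as drawn, each of the two reactions is a 1,3-dipolar cycloaddition of an azomethine ylide to an alkyne.

The single change between the two reactions is the group on C6: an isopropyl group in the isopropyl member, a trifluoromethyl group in the trifluoromethyl member. On the left-hand side of each stand two separate molecules. One is the azomethine ylide, the same in both members: N2 bears a methyl group and a formal positive charge, C8 is a methylene end with a formal negative charge, and C5, double-bonded to N2, bears the acetyl group through C4. The other is a terminal alkyne, with its triple bond between C6 and C10. On the right-hand side stands one molecule, with a five-membered ring that holds one nitrogen and one carbon-carbon double bond. Both members make the same changes. Two bonds form, C5-C10 and C8-C6. C10-C6, a triple bond on the left, is a double bond on the right. The carbon-nitrogen double bond of the ylide is gone, a single bond stands in its place, and the two formal charges are gone with it. The changed group sits directly on C6 on each side: on the left on one end of the triple bond, on the right on the ring carbon that holds the new bond to C8 and the double bond to C10.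

Two reaction energies within 1.0 kcal/mol of each other are too close to call; otherwise the more negative one is named as the lower; for both members the reaction energy is taken between the separate, relaxed molecules of the two sides, right-hand side less left-hand side; the four reaction energies are electronic energies, computed for the gas phase; structures are not part of the comparison: reactants and products are those optimised at B3LYP-D3(BJ)/def2-SVP for both levels. The reaction energies at B3LYP-D3(BJ)/def2-SVP are -70.6 kcal/mol (the isopropyl member) and -78.5 kcal/mol (the trifluoromethyl member); the difference comes to 7.9 kcal/mol, and the lower value belongs to the trifluoromethyl member. The isopropyl member has a reaction energy of -74.7 kcal/mol at ωB97M-V/def2-TZVP, the trifluoromethyl member one of -82.7 kcal/mol: a difference of 8.0 kcal/mol, and the trifluoromethyl member lies lower. The difference, the trifluoromethyl member's reaction energy less the isopropyl member's, is what a formal exchange would cost or give: the trifluoromethyl member's reaction forwards together with the isopropyl member's backwards. The isopropyl member's reaction energy shifts by -4.1 kcal/mol between B3LYP-D3(BJ)/def2-SVP and ωB97M-V/def2-TZVP; the trifluoromethyl member's shifts by -4.2 kcal/mol: the difference goes from -7.9 kcal/mol to -8.0 kcal/mol, a change of 0.1 kcal/mol. For this class the count runs over 876 pairs, which draw on 582 reactions: by size, reaction energies shift by 3.6 kcal/mol in the median and differences change by 0.9 kcal/mol; eight in ten differences change by no more than 2.0 kcal/mol; of 763 pairs with a lower member at B3LYP-D3(BJ)/def2-SVP, that member is still the lower at ωB97M-V/def2-TZVP in 737, the other one in 1, and the call is too close in 25; this pair was itself counted for the class. If a further pair from the class is to be judged, carry the difference at B3LYP-D3(BJ)/def2-SVP over unchanged; eight times out of ten the difference at ωB97M-V/def2-TZVP lies within 2.0 kcal/mol of that; of the 763 ranked pairs the ranking survives in 737; a difference changes by 0.9 kcal/mol in the median, a reaction energy on its own shifts by 3.6 kcal/mol: at least twice as much; agreement between the two settings is counted; the accuracy of either level is a separate matter. In this pair the difference changes by 0.1 kcal/mol, within the rule's 2.0 kcal/mol; the ranking is the same both times: the trifluoromethyl member lies lower at B3LYP-D3(BJ)/def2-SVP and at ωB97M-V/def2-TZVP.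

How often such an estimate holds was counted on some computed cases of the class; for further cases it may hold less often.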